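The alkyne `CC(C)(c1ccco1)[C:4]#[CH:9]` ends in C9, which carries one hydrogen, while its other triple-bond carbon, C4, stands next to a quaternary carbon with two methyl groups and a furan ring. The furan ring sits on that quaternary carbon and on neither alkyne carbon. The partner `C[BH:1]C` has two methyl groups and H1 on B1. The step as drawn is `CC(C)(c1ccco1)[C:4]#[CH:9].C[BH:1]C>>CC(C)(c1ccco1)/[CH:4]=[CH:9]/[B:1](C)C`. As drawn, from left to right, this step is a hydroboration of an alkyne by a free monomeric borane, boron and hydrogen adding to one side over four centres. Two bonds form, C9-B1 and C4-H1, and one breaks, B1-H1. In `C[B:1](C)/[CH:9]=[CH:4]/C(C)(C)c1ccco1`, B1 sits on C9 and the former H1 sits on C4.

From the structures, B1 should already be loosely bound to the alkyne pi system in the complex of the two partners. The forecaster inferred that B1 would slide toward C9 and that H1 would stay largely on B1 at that stage. The forecaster reasoned that C9-B1 would develop first and that C4-H1 would lag. The group next to C4 should push the barrier a little above that of a plainer alkyne. The barrier should still be low, since the empty orbital on boron should interact strongly with the pi system. The forecaster argued that the new carbon-boron and carbon-hydrogen bonds would outweigh the lost boron-hydrogen bond and pi bond. It judged that such a strongly exothermic step should have an early transition state, with C9-B1 partly formed and C4-H1 still long. The forecaster concluded that no intermediate would exist and that one saddle would carry the whole change.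

Barriers are counted from the complex of the two partners; unless something else is named they are given in electronic energy, in the gas phase, at B3LYP-D3(BJ)/def2-SVP. The charges are IAO charges and the bond orders are of Wiberg's kind, in the IAO basis. The three bonds to watch along the path are C9-B1, C4-H1 and B1-H1, and at 25% of the stretch of the path in which the bonds change the electronic energy at B3LYP-D3(BJ)/def2-SVP in the gas phase is 4.2 kcal/mol above the complex of the two partners, with C9-B1 at 1.87 Å (bond order 0.45), C4-H1 at 2.03 Å (0.06), B1-H1 at 1.23 Å (0.84). Where does the transition state lie? The transition state comes at 29% of the stretch of the path in which the bonds change. The blind forecast that the transition state would be early holds: the three forming and breaking bonds have made 24% of their change in bond order at the transition state, on average: by that measure (under 40% early, over 60% late) it is early; where it lies on the way, in per cent of the stretch, is another measure. At the transition state, C9-B1 is further along than C4-H1, and at the transition state, C9-B1 is further along than B1-H1. Concerning the sequence, the blind forecast that C9-B1 would change before C4-H1 along the path has the numbers leaning in its favour: they put C9-B1 ahead, though not by enough on every measure for a firm call.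

How high is the saddle point? The calculation gives a 4.7 kcal/mol barrier in electronic energy above the complex of the two partners at ωB97M-V/def2-TZVP//B3LYP-D3(BJ)/def2-SVP in the gas phase. Beside it stands a 4.3 kcal/mol barrier in electronic energy above the complex of the two partners at B3LYP-D3(BJ)/def2-SVP in the gas phase. The blind forecast of 9.0 kcal/mol for the barrier in electronic energy above the complex of the two partners at B3LYP-D3(BJ)/def2-SVP in the gas phase was 4.7 kcal/mol too high.

Next, attention turns to H1 between C4 and B1, and at 76% of the stretch of the path in which the bonds change the electronic energy at B3LYP-D3(BJ)/def2-SVP in the gas phase is 23.3 kcal/mol below the complex of the two partners, with C9-B1 at 1.58 Å (bond order 0.95), C4-H1 at 1.12 Å (0.84), B1-H1 at 1.88 Å (0.08). The point at 76% of that stretch is not the path's end: its energy stands 26.1 kcal/mol above the minimum at the product end of the path. The whole step comes to a -49.4 kcal/mol reaction energy in electronic energy between the minima at the two ends of the path at B3LYP-D3(BJ)/def2-SVP in the gas phase. And the shape of the path as a whole? The blind forecast that the path would run in one stage holds: the path runs in one stage.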